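`COC(=O)O[C:4](/[CH:9]=[CH:7]/CCC[CH:1]=[CH2:5])=[CH2:2]`

As drawn, a methyl carbonate group sits on C4, one of the reacting atoms, through a single oxygen atom, in the reaction `COC(=O)O[C:4](/[CH:9]=[CH:7]/CCC[CH:1]=[CH2:5])=[CH2:2]>>COC(=O)O[C:4]1=[CH:9][C@@H:7]2CCC[C@@H:1]2[CH2:5][CH2:2]1`. As drawn, from left to right, this step is an intramolecular Diels-Alder reaction.

The reactant is one open-chain molecule with two separate reacting units. C2 is a methylene end with no substituent, double-bonded to C4. C4 is joined by a single bond to C9, and C9 is double-bonded to C7, so C2, C4, C9 and C7 make up a conjugated diene with C2 and C7 as its ends. C9 bears one hydrogen and no other group. C7 bears one hydrogen and a tether, and across the C7-C9 double bond the tether and C4 stand trans as drawn. The tether is an unbranched chain of three methylene groups that ends at C1. C1 bears one hydrogen and is double-bonded to C5, a second methylene end with no substituent, and this terminal alkene is the other reacting unit.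

Two new carbon-carbon bonds form in this step: C7-C1 joins the two carbons that carry the tether, and C2-C5 joins the two methylene ends. Each of C7-C9, C4-C2 and C1-C5 drops to a single bond, and C9-C4 rises to a double bond.

The product `COC(=O)O[C:4]1=[CH:9][C@@H:7]2CCC[C@@H:1]2[CH2:5][CH2:2]1` is a fused bicycle: a new six-membered ring of C4, C9, C7, C1, C5 and C2 shares the C7-C1 bond with a new five-membered ring made of C7, C1 and the three tether carbons. C4 bears the carbonate oxygen and is double-bonded to C9, C7 and C1 are the ring-fusion carbons with one hydrogen each, and C2 and C5 are ring methylene groups.

B3LYP-D3(BJ)/def2-SVP, gas phase, for energies, geometries and harmonic frequencies alike; in this class one molecule passes through the saddle point, and both barriers count from the reactant at its lowest located minimum. The energy that vibrations keep at absolute zero, the zero-point energy, differs between starting point and saddle point: that difference is added. 20.3 kcal/mol in electronic energy, 21.1 kcal/mol with zero-point energy: a correction of +0.8 kcal/mol. 338 reactions of the class are counted: their median correction is +0.8 kcal/mol, and four of five run from +0.4 kcal/mol to +1.1 kcal/mol. Adding 0.8 kcal/mol to the electronic barrier of each of these reactions gave the one with zero-point energy to within 0.4 kcal/mol in at least four cases in five: the margin to keep. Here: 21.1 kcal/mol by the sum, 21.1 kcal/mol by the calculation: 0.0 kcal/mol apart, inside the margin.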